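`Fc1ccc([C:1]#[N+:9][O-:3])cc1.FC(F)(F)[C:7]#[CH:4]>>Fc1ccc(-[c:1]2[n:9][o:3][cH:4][c:7]2C(F)(F)F)cc1`

`Fc1ccc([C:1]#[N+:9][O-:3])cc1.CC[C:7]#[CH:4]>>CC[c:7]1[c:1](-c2ccc(F)cc2)[n:9][o:3][cH:4]1`

Each of the two reactions drawn here, read from left to right, is a 1,3-dipolar cycloaddition of a nitrile oxide to an alkyne.

The single change between the two structures is the group on C7: a trifluoromethyl group in the trifluoromethyl member, an ethyl group in the ethyl member. Everything else in the two drawings is common to both. The nitrile oxide is built on a benzene ring that carries a fluorine atom at one position and, opposite it, the carbon C1. This carbon is triple-bonded to N9, which bears a formal positive charge and is joined to O3, which bears a formal negative charge. The alkyne in each member has the triple bond C7-C4, and C4 carries a hydrogen atom. In both reactions two bonds form: C1-C7 forms between the nitrile oxide carbon and the alkyne carbon that bears the varied group, and O3-C4 forms between the oxygen and the alkyne carbon that bears hydrogen. The triple bond C1-N9 drops to a double bond, and the triple bond C7-C4 drops to a double bond. The varied group is therefore bonded directly to an atom that gains a new bond, and its own bonds are drawn unchanged. Each product is an isoxazole, a ring of five atoms running C1, N9, O3, C4, C7, with the fluorophenyl group on C1 and hydrogen on C4. The formal charges on N9 and O3 are gone in the products.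

A barrier means, for both members, the height above the separated molecules; the numbers compared are barriers at B3LYP-D3(BJ)/def2-SVP in the gas phase; no structure is optimised anew for the other kind of energy: geometries and harmonic frequencies are those of B3LYP-D3(BJ)/def2-SVP; two barriers that lie 1.0 kcal/mol or less apart count as too close to call; for the free energies every molecule counts as an ideal gas at 1 atm and 298.15 K; the free energy, unlike the electronic energy, counts that two separate molecules give up free motion to reach one saddle point. For the trifluoromethyl member the barrier in electronic energy is 6.7 kcal/mol, for the ethyl member it is 12.1 kcal/mol; the gap is 5.4 kcal/mol, and the lower barrier is the trifluoromethyl member's. The barriers in free energy are 18.3 kcal/mol for the trifluoromethyl member and 23.8 kcal/mol for the ethyl member: the two lie 5.5 kcal/mol apart, and the trifluoromethyl member has the lower barrier. The barriers move by +11.6 kcal/mol for the trifluoromethyl member and by +11.7 kcal/mol for the ethyl member between electronic energy and free energy; with its sign, as the ethyl member's barrier less the trifluoromethyl member's, the gap reads +5.4 kcal/mol and then +5.5 kcal/mol: a move of 0.1 kcal/mol. For the 182 pairs counted in this class, which 139 reactions make up, by size, the median move is 12.2 kcal/mol for a barrier and 0.6 kcal/mol for a gap, and eight gaps of ten move by 1.2 kcal/mol or less; counted over the 99 pairs whose gap is called in electronic energy: the same order in free energy in 81, the other order in 1, too close to call in 17; this pair is one of those counted. With a further pair of the class in view, the gap in electronic energy carries over to free energy as it is, within 1.2 kcal/mol in eight cases of ten; the barriers themselves move at least twice as far: 12.2 kcal/mol in the median against 0.6 kcal/mol; the 1.2 kcal/mol comes from the spread of the gaps' moves and says nothing of the error of the harmonic treatment. Worked on this pair: a move of 0.1 kcal/mol, within the allowance of 1.2 kcal/mol; the order of the two holds, with the trifluoromethyl member the lower in electronic energy as in free energy.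

How often such an estimate holds was counted on some computed cases of the class; for further cases it may hold less often.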